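Here is the step on the board: `N1(/C(NCC1)=C/[N+]([O-])=O)Cc1cs[c:8](n1)[Cl:6].c1(F)cc[c:9](cc1)[O-:1]>>N1(Cc2cs[c:8](n2)[O:1][c:9]2ccc(F)cc2)CCN/C1=C\[N+](=O)[O-].[Cl-:6]`.

The forecaster reasoned that C8 should be the most electrophilic ring position. It reasoned that the neighbouring ring nitrogen would take up negative charge as C8 puckered. The forecaster judged the activation to be only moderate, because the nitro-enamine unit behind its methylene link should give the ring no stabilising help. The forecaster pictured a single transition state with any adduct shallow or absent. The forecaster thought the phenoxide a weaker nucleophile than an alkoxide, so C8-O1 should be well formed at the transition state. That bond should remain clearly longer than a finished aryl ether bond. The forecaster judged chloride a good leaving group, so C8-Cl6 should be clearly stretched from its length in the substrate. For the barrier, the forecaster argued that an anion should bind strongly to this neutral substrate. It reasoned that the acidic hydrogen of the nitro-enamine should hold the phenoxide firmly. Part of that binding would have to be given up for the oxygen to reach C8, and that should raise the barrier.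

Back to what is drawn. C8-O1 forms and C8-Cl6 breaks. In the product O1 is bonded to both C8 and C9, and it joins the two rings. The nitro group and its side of the substrate look the same on both sides of the arrow.

The drawing shows an attack of an anion at an aromatic carbon that bears a halogen.

The neural network potential OrbMol v2 supplied both energies and geometries.

Barriers count from the complex of both partners, in gas-phase electronic energy, where nothing else is named.

How high is the climb? The computation returns a barrier of 11.7 kcal/mol. The blind forecast of 20.0 kcal/mol for the barrier came out 8.3 kcal/mol too high. Beside it on the board we write a reaction energy that comes to -28.9 kcal/mol from the first minimum to the last, with the products together as one complex. One starting conformer lies behind the barrier.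

Now we ask how far the bonds have changed. Wiberg bond orders and charges are those of GFN2-xTB. The two drawn bonds show a C8-O1 bond order of 0.42 in the transition structure and a C8-Cl6 bond order of 0.93. On the phenoxide side we have a C9-O1 bond order of 1.21. Between the partners, the substrate has taken up charge at the transition state, and the 4-fluorophenoxide has given up charge at the transition state.

Let us finish with the lengths, taking the oxygen side and then the chlorine side. The optimised structures have C8-O1 measuring 1.35 Å in the path's last minimum and C8-O1 measuring 1.85 Å at the saddle point. The guess of 1.80 Å for C8-O1 lay 0.05 Å too short. On the chlorine side we find a C8-Cl6 distance of 1.72 Å in the path's first minimum and C8-Cl6 measuring 1.77 Å at the saddle point. The forecast of 2.12 Å for C8-Cl6 came out 0.35 Å too long. The potential mimics ωB97M-V/def2-TZVPD. A fit to DFT on steps of this kind lowered the energy of the saddle point by three tenths of a kcal/mol.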